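How much energy stands between this aryl radical and its closed ring? Look at the reaction as drawn: `c1cc2c(cc(cc2)C2(CCC2)C(N(C[CH:7]=[CH2:8])c2[c:9]c(Cl)c(O)cc2O)=O)cc1>>C1CCC1(c1cc2ccccc2cc1)C(N1c2c(cc(O)c(Cl)[c:9]2[C@H:7](C1)[CH2:8])O)=O`. As drawn, the step is a closure of a five-membered ring by an aryl radical at an allyl group.

What do you see at C9? It is the ring carbon with the open valence, and its two neighbours in the ring carry the chlorine and the nitrogen. That nitrogen holds the allyl group, whose alkene carbons are C7 and C8. It also holds an acyl group bearing a cyclobutane ring with a naphthyl group on it. Two hydroxy groups complete the substituents on the arene.

Which bonds change? C7-C9 forms, and C8-C7 drops to a single bond. No bond breaks. In the product, C8 is the methylene end that carries the unpaired electron.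

So you have two questions about the transition state. How close do C7 and C9 come there? And how far has the double bond stretched? Begin with the alkene of the reactant, which shows C8-C7 measuring 1.32 Å at the start of the path. At the transition state the computed structure shows C7-C9 of length 2.26 Å at the saddle, beside a C8-C7 distance of 1.35 Å at the transition state. Set next to these the closed ring, with C7-C9 at 1.52 Å at the product end and a C8-C7 distance of 1.48 Å at the path's end.

Now for the energies: barriers start from the minimum on the reactant side, in gas-phase electronic energy. Geometries and energies were obtained with OrbMol v2, which is a neural network potential. How high is the climb to the saddle point? You are looking at a barrier of 6.2 kcal/mol. And where does the step finish? The calculation returns a -29.3 kcal/mol reaction energy, from one end of the path to the other. The path was followed from one initial conformer. The potential was built to copy ωB97M-V with def2-TZVPD.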